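Which bonds have to be made and broken in `COC[C:1]#[N+:7][CH-:5][C:9](C)=[CH2:4]>>COC[C:1]1=[N:7][CH:5]=[C:9](C)[CH2:4]1`, and between which labelled atoms?

As drawn, from left to right, this step is a 1,5-electrocyclisation of a C-vinyl nitrile ylide.

The one bond to be made is C1-C4, and no bond has to be broken outright. On the left stands an open chain: C1 is triple-bonded to N7, which carries a formal positive charge, and the neighbouring C5, with one hydrogen, carries a formal negative charge. C5 is joined to C9, which bears a methyl group, and C9 is double-bonded to C4, a methylene end. C1 bears the methoxymethyl group. On the right stands a five-membered ring of four carbons and one nitrogen, with no formal charges. In it, C5-C9 rises to a double bond and C9-C4 drops to a single bond. The triple bond of the left side is a double bond on the right, and C4 stands between C1 and C9 as the methylene group of the ring.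

The geometries come from B3LYP-D3(BJ)/def2-SVP and stay the same at both levels; electronic energies in the gas phase are used throughout; reaction energies are differences between the reactant and the product, each at its lowest located minimum. For this step the calculation gives a reaction energy of -40.4 kcal/mol at B3LYP-D3(BJ)/def2-SVP and of -48.6 kcal/mol at ωB97M-V/def2-TZVP: a shift of -8.2 kcal/mol. In this class, with 145 steps counted, the shift has a median of -8.9 kcal/mol, eight of ten from -9.8 kcal/mol to -7.4 kcal/mol; this step, one of those counted, lies inside that span. As to a further step of the class, its reaction energy at B3LYP-D3(BJ)/def2-SVP less 8.9 kcal/mol stands for the one at ωB97M-V/def2-TZVP, give or take 1.5 kcal/mol, that span's farthest reach from its median; the margin is on the shift between the two levels alone, not on how accurate either level is. Worked on this step, -40.4 kcal/mol less 8.9 kcal/mol makes -49.3 kcal/mol; at ωB97M-V/def2-TZVP the calculation gives -48.6 kcal/mol, 0.7 kcal/mol away, inside the margin; the rule aside, 8.2 kcal/mol separates the value at B3LYP-D3(BJ)/def2-SVP from the value at ωB97M-V/def2-TZVP.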